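`CN=[C:7]=[N:1]C.Fc1cc(F)cc([C:5](=[O:6])[OH:2])c1`

Making and breaking comes down to N1-H2, C7-O6 and O2-H2 in this reaction: `CN=[C:7]=[N:1]C.Fc1cc(F)cc([C:5](=[O:6])[OH:2])c1>>C/N=[C:7](/[NH:1]C)[O:6][C:5](c1cc(F)cc(F)c1)=[O:2]`. The step drawn here, read from left to right, is an addition of a carboxylic acid to a carbodiimide over a ring of six, giving the O-acylisourea. Two molecules stand on the left. The carbodiimide `CN=[C:7]=[N:1]C` has its central carbon, C7, doubly bonded to N1 and to a second nitrogen. The acid `[O:6]=[C:5]([OH:2])c1cc(F)cc(F)c1` is a benzoic acid with a fluorine at both meta positions of the ring; its carboxyl carbon C5 bears O6 as the doubly bonded oxygen and O2 as the hydroxyl oxygen, with H2 as the hydroxyl hydrogen. One molecule stands on the right, `C/N=[C:7](/[NH:1]C)[O:6][C:5](=[O:2])c1cc(F)cc(F)c1`. The new C7-O6 bond ties the acid's carbonyl oxygen to the central carbon of the carbodiimide. The new N1-H2 bond places the acid's hydrogen on N1, and O2-H2 is lost. Between atoms that stay bonded, the drawing changes bond orders as well. N1-C7 drops to a single bond. C5-O2 rises to a double bond, and O6-C5 drops to a single bond. The ring in the name of the class runs N1, C7, O6, C5, O2, H2 and back to N1. The substituents at the reacting atoms are a methyl group on N1, a methyl group on the second nitrogen at C7, and the difluorophenyl ring on C5. Both sides are drawn as neutral molecules, with no formal charge on any atom. Throughout this class two molecules become one; the level is B3LYP-D3(BJ)/def2-SVP in the gas phase, for geometries and harmonic frequencies too; both reaction energies are taken between the separate, relaxed molecules of the two sides, the reactant side's energy being taken off the product side's. The electronic reaction energy of this step, -20.8 kcal/mol, becomes -18.2 kcal/mol with zero-point energy: the correction amounts to +2.6 kcal/mol. The correction is a change in zero-point energy, the energy that every vibration keeps even at absolute zero: two molecules end as one, so free motion has turned into further vibrations, and the product side holds more zero-point energy. Across all classes, over 22,029 computed steps in which two molecules become one (none larger than 28 non-hydrogen atoms), the middle one of the corrections is +4.5 kcal/mol; four in five stay between +3.4 kcal/mol and +5.6 kcal/mol; where no class is known, add 4.5 kcal/mol to the electronic reaction energy and keep a margin of 1.1 kcal/mol. That margin comes from the classes counted, most of them cycloadditions, and holds less often outside them. In this one class 49 steps are counted: median correction +2.6 kcal/mol, four fifths of them between +2.4 kcal/mol and +2.9 kcal/mol; this step's own correction lies inside that range. The class's rule gives a further step's reaction energy with zero-point energy as its electronic reaction energy plus 2.6 kcal/mol, give or take 0.3 kcal/mol, as far as that range reaches from the median; it is the correction's spread that the margin measures: how accurate the reaction energy is at this level is another matter. On this step the coarser rule gives -16.3 kcal/mol against -18.2 kcal/mol computed: 1.9 kcal/mol apart, outside the coarser rule's margin of 1.1 kcal/mol. With the class's median, -20.8 kcal/mol plus 2.6 kcal/mol, the estimate for this step, -18.2 kcal/mol, meets the computed value to the tenth; on this step the class's rule is the closer of the two.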